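`CO[c:4]1nc(N(C)C)c[cH:5][c:1]1-[c:8]1[cH:3]c2c(C(=O)O[C@@H]3O[C@H](C(=O)O)[C@@H](O)[C@H](O)[C@H]3O)c[nH]c2c[c:6]1[Cl:2]`

A pyridine ring and the benzene ring of an indole are joined by the single bond C8-C1 in compound P, `CO[c:4]1nc(N(C)C)c[cH:5][c:1]1-[c:8]1[cH:3]c2c(C(=O)O[C@@H]3O[C@H](C(=O)O)[C@@H](O)[C@H](O)[C@H]3O)c[nH]c2c[c:6]1[Cl:2]`. The pyridine ring carries a methoxy group and a dimethylamino group, with its nitrogen between the carbons that hold them. The indole carries, on its pyrrole ring, an ester leading to a sugar ring with a carboxylic acid and hydroxy groups.

Compound Q, `C[C@@H]1CN(C(=O)c2ccc([N+](=O)[O-])o2)CCN1c1ncnc2c1c[c:18]([Cl:12])[c:17](-[c:10]1[cH:14]c(Cl)cc[c:16]1[O:15]C)[c:11]2[F:13]`, joins the benzene ring of a quinazoline through the single bond C10-C17 to a separate benzene ring, which holds a further chlorine on the carbon beside C14. The pyrimidine ring of the quinazoline carries a piperazine ring with a methyl group, and the far nitrogen of that piperazine is acylated by a carbonyl group attached to a nitro-bearing furan. These outer groups stand away from the axis; the reading here concerns the atoms around it.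

The step, each time, is a turn about the single bond between two aromatic rings, through the point where they lie in one plane. Around C8-C1 of compound P, C3 bears a hydrogen, C6 bears a chlorine, C5 bears a hydrogen and C4 bears a methoxy group. Next to the axis of compound Q, C18 bears a chlorine, C11 bears a fluorine, C16 bears a methoxy group and C14 bears a hydrogen.

The drawings share a pattern at the axis: each end of the bond is a ring carbon with a pair of ring neighbours, a chlorine stands on one ring, and a methoxy group stands on the other. They part at the remaining flanking positions. Compound P has hydrogen on both, whereas compound Q has hydrogen on one and fluorine on the other, on the same ring as its chlorine.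

Going through the plane brings C6 of compound P past C5 and C3 past C4. At the top of the barrier C16 of compound Q faces C11 and C14 faces C18.

Translated into groups, compound P sets chlorine against hydrogen on one edge and hydrogen against methoxy on the other, a hydrogen taking part in each meeting. Compound Q sets methoxy against fluorine on one edge and hydrogen against chlorine on the other.

Gas phase and electronic energy hold throughout, and the start of the turn is the zero. The neural network potential OrbMol v2 was trained to reproduce ωB97M-V/def2-TZVPD; each barrier comes from one starting conformer only.

The turn of the first molecule takes a climb of 10.6 kcal/mol to the saddle point for compound P. The twist of one ring against the other of compound P is about 50° in the starting form, 1° at the top of the barrier and about 55° in the final form. Cl2···H5 of compound P at 2.23 Å is the closest contact on its side at the top of the barrier. Here Cl2 sits on C6 and H5 on C5, the chlorine and hydrogen of the first meeting read from the drawing. The two minima of compound P lie 0.3 kcal/mol apart, too little to call one the lower.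

The second molecule takes a climb of 26.2 kcal/mol to the saddle point for compound Q. The twist of one ring against the other of compound Q reads 4° at the top of the barrier, against about 70° in the starting form and about 65° in the final form. The torsion C16-C10-C17-C18 of compound Q measures -178° at the top of the barrier. At the top of the barrier O15···F13 of compound Q is down to 2.35 Å. Those atoms are the methoxy oxygen and the ring fluorine, the pair on the first edge. H14···Cl12 of compound Q at 2.25 Å is the closest contact on its side at the top of the barrier. That contact joins the hydrogen on C14 to the chlorine on C18. The angle C10-C17-C11 of compound Q reads 127° at the top of the barrier, against 120° in the starting form and 120° in the final form. C10-C17 of compound Q goes from 1.48 Å in the starting form to 1.51 Å at the top of the barrier and to 1.48 Å in the final form. Start and end of compound Q differ by 0.2 kcal/mol and count as level.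

Which of the turns carries the taller barrier? Compound Q has the higher barrier, 15.6 kcal/mol above that of compound P. These are different molecules, so a gap between them need not come from the axis or ring alone. In each case one way over the top was computed, and others may exist.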